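The bonds to make and break are all there in the scheme: `Brc1ccc([CH2:7][OH:8])cc1.C1C[C:6](=[O:9])C1>>Brc1ccc([CH:7]=[O:8])cc1.C1C[CH:6]([OH:9])C1`. H7 has to leave C7 and end up on C6, so H7-C7 breaks and H7-C6 forms. H8 has to leave O8 and end up on O9, so O8-H8 breaks and H8-O9 forms. C7-O8 rises to a double bond, and C6-O9 drops to a single bond. On the left, C7 is attached to a benzene ring that carries bromine at the opposite ring position, and O8 is the oxygen of the alcohol. The ketone partner is a four-membered ring. C6 is its carbonyl carbon. On the right stand an aldehyde and a cyclobutanol, with each molecule having swapped its oxidation state for the other's.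

The step drawn here, read from left to right, is an uncatalysed transfer of two hydrogens from an alcohol to a carbonyl group.

As a synthetic chemist, I have two plain questions. How high is the climb to the saddle point? And if two colleagues quote different barriers for this same saddle point, can both of them be correct?

Before I trust any barrier, I want to know how it was counted. Energies are given in electronic energy at ωB97M-V/def2-TZVP//B3LYP-D3(BJ)/def2-SVP in the gas phase and a barrier is counted from the separated molecules, unless something else is named. On that footing, the step costs a barrier of 28.2 kcal/mol at ωB97M-V/def2-TZVP//B3LYP-D3(BJ)/def2-SVP in the gas phase, in electronic energy, above the separated molecules.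

Now hold the structures fixed and change only the way the energy is worked out. One set of structures, the saddle point and the minima on both sides as optimised at B3LYP-D3(BJ)/def2-SVP, gives a barrier in electronic energy above the separated molecules in the gas phase of 18.9 kcal/mol at B3LYP-D3(BJ)/def2-SVP, 22.1 kcal/mol at B3LYP-D3(BJ)/6-31G(d), 20.5 kcal/mol at PBE0-D3(BJ)/def2-TZVP, 23.2 kcal/mol at ωB97X-D/def2-SVP and 28.2 kcal/mol at ωB97M-V/def2-TZVP.

Each of those figures belongs to the same atoms in the same positions, so it is worth taking them one at a time against the level that produced the geometries. In electronic energy in the gas phase, the change from B3LYP-D3(BJ)/def2-SVP to B3LYP-D3(BJ)/6-31G(d)//B3LYP-D3(BJ)/def2-SVP raises the barrier, counted from the separated molecules, by 3.2 kcal/mol. Next, in electronic energy in the gas phase, the change from B3LYP-D3(BJ)/def2-SVP to PBE0-D3(BJ)/def2-TZVP//B3LYP-D3(BJ)/def2-SVP raises the barrier, counted from the separated molecules, by 1.6 kcal/mol. And in electronic energy in the gas phase, the change from B3LYP-D3(BJ)/def2-SVP to ωB97X-D/def2-SVP//B3LYP-D3(BJ)/def2-SVP raises the barrier, counted from the separated molecules, by 4.3 kcal/mol.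

That leaves the question of where the step leads, from the alcohol and ketone on the left to the aldehyde and cyclobutanol on the right.

The path shows a 2.6 kcal/mol reaction energy at B3LYP-D3(BJ)/def2-SVP in the gas phase, in electronic energy, between the minima at the two ends of the path. The step has a 5.0 kcal/mol reaction energy at ωB97M-V/def2-TZVP//B3LYP-D3(BJ)/def2-SVP in the gas phase, in electronic energy, between the minima at the two ends of the path.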